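`C[C@:5]1(OC(F)(F)F)[CH:7]=[CH:3][CH2:2]1`

Question: which bonds change in the step below, and what barrier does it have in two kinds of calculation? C5 carries a methyl group and a trifluoromethoxy group bound through oxygen; its ring neighbours are C7, an alkene carbon with one hydrogen, and C2, a methylene. The step as drawn is `C[C@:5]1(OC(F)(F)F)[CH:7]=[CH:3][CH2:2]1>>C/[C:5](OC(F)(F)F)=[CH:7]\[CH:3]=[CH2:2]`. As drawn, from left to right, this step is an electrocyclic ring opening of a cyclobutene. The reactant is a ring of four carbons, in the order C5, C7, C3, C2, closing back to C5. C7 and C3 share the ring's double bond and bear one hydrogen each. C2 is bonded to C3 and C5 and bears two hydrogens. C5 has no hydrogen: its four bonds go to C7, C2, the methyl carbon and the oxygen, and it is drawn as a stereocentre of one configuration. The oxygen links C5 to a carbon with three fluorines. No atom carries a formal charge, and reactant and product are isomers. One bond breaks and none forms: C5-C2 breaks, and the ring is lost. C5-C7 rises to a double bond, C3-C2 rises to a double bond, and C7-C3 drops to a single bond. The methyl group and the trifluoromethoxy group stay on C5, and no hydrogen moves between carbons. The product is an open-chain diene with a terminal methylene at C2. The stereocentre at C5 is gone, and across C5-C7 the drawing puts the methyl group cis to C3 and the trifluoromethoxy group trans to it. Counted from the reactant at its lowest located minimum: electronic energies, gas phase, geometries from B3LYP-D3(BJ)/def2-SVP throughout. At B3LYP-D3(BJ)/def2-SVP this step's barrier is 30.9 kcal/mol, at B3LYP-D3(BJ)/def2-TZVP 29.5 kcal/mol: a move by -1.4 kcal/mol. That move has a median of -2.1 kcal/mol in its class (208 steps computed alike) and runs from -2.4 kcal/mol to -1.6 kcal/mol in eight of ten: this step lies over the upper end of that span. In eight of ten or more of these steps the class's median, added to the barrier at B3LYP-D3(BJ)/def2-SVP, gave the barrier at B3LYP-D3(BJ)/def2-TZVP to within 0.5 kcal/mol: on a next step of the class computed alike allow for that much. Held against this step: the sum, 28.8 kcal/mol, lies 0.7 kcal/mol from the barrier at B3LYP-D3(BJ)/def2-TZVP, 29.5 kcal/mol: outside the allowance.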